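`O=[C:9]([CH3:5])[N:3]1[CH2:1][CH2:8][CH2:7][C@@H:2]([CH2:6]1)[C@H:4]1N(CC(C)C)C(=O)c2c(cccc2)[C@@H]1C(Nc1cc(C#N)c(F)cc1)=O`

The ring C1-C8-C7-C2-C6-N3 is what moves, and that answers your question about this molecule: `O=[C:9]([CH3:5])[N:3]1[CH2:1][CH2:8][CH2:7][C@@H:2]([CH2:6]1)[C@H:4]1N(CC(C)C)C(=O)c2c(cccc2)[C@@H]1C(Nc1cc(C#N)c(F)cc1)=O`. What happens here is a piperidine ring passing out of its chair. Walk round it and you meet methylene groups at C1, C8, C7 and C6, a ring nitrogen at N3, and a single ring carbon with a substituent at C2. Behind both energies and geometries stands OrbMol v2, which is a neural network potential. Now look at what sits on the ring. N3 carries an acetyl group through the bond C9-N3, with the methyl C5 on C9, and that carbonyl belongs to an amide. C2 carries C4, a member of a second ring, a lactam fused to a benzene ring. The lactam nitrogen beside C4 holds an isobutyl group, and the neighbouring carbon on the other side of C4 holds an amide leading to a phenyl ring with fluoro and cyano groups. The drawing leaves several things open. Which way does C4 point in the starting chair? What shape does the ring reach? How puckered is the ring along the way? Does N3 stay nearly planar, and does the acetyl group stay in line with the ring nitrogen? What does the motion cost? Take the shapes in turn. The chair is the one in which C4 on C2 is equatorial. From the chair the ring goes over to a twist-boat. The total pucker of the ring reads 0.62 Å in the transition state, against 0.57 Å in the chair and 0.76 Å in the twist-boat. The total of the bond angles around N3 is about 355° in the chair, 359° in the transition state and about 360° in the twist-boat. At the transition state the tilt about C9-N3, counted from flat, comes to about 5°. Now the energies. Numbers mean gas-phase electronic energy, measured from the starting minimum. The ring climbs a barrier of 7.3 kcal/mol. A single initial conformer stands behind the barrier. The second minimum sits 4.8 kcal/mol above the first. The potential imitates ωB97M-V in def2-TZVPD. From the twist-boat the ring faces a barrier of 2.5 kcal/mol for the way back. This is the first leg of a ring inversion; the way on to the other chair was not computed.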